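Groups on the reacting atoms, straight off the drawing: `Clc1ccc(C/[CH:7]=[O+:4]/[BH3-:1])cc1>>Clc1ccc(C[CH2:7][O:4][BH2:1])cc1`. As drawn, from left to right, this step is a hydride shift from boron to carbon in the Lewis adduct of a borane and a carbonyl compound. Start at boron. B1 carries three hydrogens, H1 among them, and its fourth bond goes to O4; the drawing gives B1 a formal minus charge. O4 carries the formal plus and has two neighbours, B1 and C7. C7 is the carbonyl carbon of an aldehyde: a double bond to O4, one hydrogen of its own, and a methylene group as its carbon neighbour. That methylene group links C7 to a benzene ring, and the ring bears a chlorine para to the methylene group. Reading along the chain from the ring: methylene group, C7, O4, B1. The two formal charges sit on neighbouring atoms, so the molecule as a whole is neutral.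

Now the bonds. B1 and C7 are both bonded to O4, and the drawing has no bond between them, so H1 is the atom that changes partner. B1-H1 breaks and H1-C7 is the new bond, both in the same step. C7-O4 drops to a single bond. B1-O4 is drawn single on both sides of the arrow. As drawn, one bond forms and one breaks.

The product is `[BH2:1][O:4][CH2:7]Cc1ccc(Cl)cc1`: C7 now bears two hydrogens, the former H1 being one of them, B1 bears two hydrogens and O4, and the formal charges are gone.

Counted from the reactant at its lowest located minimum: electronic energies, gas phase, geometries from B3LYP-D3(BJ)/def2-SVP throughout. This step's barrier reads 15.5 kcal/mol at B3LYP-D3(BJ)/def2-SVP and 14.5 kcal/mol at B3LYP-D3(BJ)/def2-TZVP, a move by -1.0 kcal/mol. The class's own record, 151 steps computed alike: a median move of -0.8 kcal/mol, eight of ten from -1.3 kcal/mol to -0.3 kcal/mol: this step lies inside that span. Add the class's median to a barrier at B3LYP-D3(BJ)/def2-SVP: in eight of ten or more of these steps the sum lay within 0.5 kcal/mol of the barrier at B3LYP-D3(BJ)/def2-TZVP; on a next step of the class allow for as much. For this step the sum is 14.7 kcal/mol and the barrier at B3LYP-D3(BJ)/def2-TZVP 14.5 kcal/mol: 0.2 kcal/mol apart, within the allowance; with nothing added the two barriers lie 1.0 kcal/mol apart; this step is one of the 151 steps counted.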